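Exam question: follow the step between the azine and the alkyne along its path from the reactant end to the product end, and give its barrier and its reaction energy.

At the reactant end stand the azine `CC(C)O[c:6]1[n:11][n:8][cH:10][n:9][n:7]1` and the alkyne `[CH:2]#[CH:3]`. The azine is a six-membered ring of four nitrogen atoms and two carbon atoms. C6 carries the isopropoxy group through its oxygen, and C10 carries a hydrogen. C6 and C10 are linked through N11 and N8 on one side and through N7 and N9 on the other. The alkyne is a triple bond between C2 and C3, each with one hydrogen. The whole step is drawn as `CC(C)O[c:6]1[n:11][n:8][cH:10][n:9][n:7]1.[CH:2]#[CH:3]>>CC(C)O[C@:6]12[N:11]=[N:8][C@H:10]([N:9]=[N:7]1)[CH:3]=[CH:2]2`. The step drawn here, read from left to right, is a Diels-Alder reaction of an azine with an alkyne.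

Two bonds form: C6-C2 and C10-C3. C6 and C10 thus become the bridgeheads of a bicyclic product, held by three bridges of two atoms each: N11-N8, N7-N9 and C2-C3. As drawn, C6-N7, C6-N11, N9-C10 and N8-C10 drop to single bonds, N7-N9 and N11-N8 rise to double bonds, and C2-C3 goes from a triple to a double bond. The isopropoxy group stays on C6 and the hydrogen stays on C10 throughout.

Here the level is B3LYP-D3(BJ)/def2-SVP in the gas phase, energies are told in electronic energy and a barrier is measured from the complex of the two partners, save where something else is named. Bond orders are Wiberg bond orders in the IAO basis. Along the path the bonds change in one stage.

Where does the transition state lie? The transition state lies at 43% of the stretch of the path in which the bonds change. The atoms to look at there are C6 and C2 on one side and C10 and C3 on the other: at 43% of the stretch of the path in which the bonds change, the electronic energy at B3LYP-D3(BJ)/def2-SVP in the gas phase is 21.4 kcal/mol above the complex of the two partners, with C6-C2 at 2.19 Å (bond order 0.30), C10-C3 at 2.08 Å (0.37).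

How high is the barrier? The computed climb comes out as a barrier of 21.4 kcal/mol in electronic energy above the complex of the two partners at B3LYP-D3(BJ)/def2-SVP in the gas phase. Beside it stands a barrier of 23.9 kcal/mol in electronic energy above the complex of the two partners at ωB97M-V/def2-TZVP//B3LYP-D3(BJ)/def2-SVP in the gas phase.

How far have the two forming bonds come at that saddle point? The two forming bonds have made 33% of their change in bond order at the transition state, on average: by that measure (under 40% early, over 60% late) it is early; where it lies on the way, in per cent of the stretch, is another measure.

Then C6, C2, C10 and C3 come up once more: at 95% of the stretch of the path in which the bonds change, the electronic energy at B3LYP-D3(BJ)/def2-SVP in the gas phase is 22.2 kcal/mol below the complex of the two partners, with C6-C2 at 1.63 Å (bond order 0.91), C10-C3 at 1.55 Å (0.98). At 95% of that stretch the path is not yet at its end: the energy there lies 6.0 kcal/mol above the minimum at the product end of the path. For the step as a whole, the calculation gives a -28.2 kcal/mol reaction energy in electronic energy between the minima at the two ends of the path at B3LYP-D3(BJ)/def2-SVP in the gas phase.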